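When this ketene and this aldehyde close to a lactone, how high is the barrier to each of the two lactones, cis and trans, and what separates the two routes?

Let us begin with the two molecules as drawn. The ketene `O=[C:9]=[CH:3]Br` has a carbon C9 that carries the doubly bonded oxygen, and next to it C3, which carries a bromine and a hydrogen. The aldehyde `[O:5]=[CH:6]C(F)F` has its carbonyl carbon C6 doubly bonded to O5, and a difluoromethyl group sits directly on C6. The bromine on C3 and the difluoromethyl group on C6 are the two substituents that end up on neighbouring ring atoms.

Now the bonds. C3-C6 forms between the two molecules, and C9-O5 forms as well. C3-C9 drops to a single bond, and C6-O5 drops to a single bond. The whole change can be written `O=[C:9]=[CH:3]Br.FC(F)[CH:6]=[O:5]>>O=[C:9]1[C@H:3](Br)[C@H:6](C(F)F)[O:5]1`. The product is a four-membered lactone.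

Here is the fork, and you will notice that it holds no difference in bonds: both routes make and change exactly the same ones. What separates them is the name of the product. C3 and C6 both become stereocentres, and their relation gives either the cis lactone `O=C1O[C@@H](C(F)F)[C@H]1Br` or the trans lactone `O=C1O[C@H](C(F)F)[C@H]1Br`. I will call the routes the cis lactone path and the trans lactone path.

Before any number, let us hear a forecaster who saw only the structures. The forecaster pictured the aldehyde coming in from above the ketene. The forecaster thought that the choice would rest on the place of the difluoromethyl group on C6: over the ketene or away from it. It reasoned that the position over the ketene would keep the forming C3-C6 bond aligned with the charge developing on C3. It argued that this position would also allow a favourable contact between the aldehyde carbon and the bromine-bearing carbon. It judged that the bromine and the difluoromethyl group would be too small for their repulsion to dominate. It reasoned that this arrangement would lead to the cis lactone. The forecaster expected that the cis lactone path would have the lower barrier, and it guessed a size for the gap.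

The energies come next: barriers are counted from the separated molecules; unless something else is named they are given in electronic energy, in the gas phase, at ωB97M-V/def2-TZVP//B3LYP-D3(BJ)/def2-SVP. Regarding the order of the two barriers, the blind forecast that the cis lactone path would have the lower barrier does not hold: the barrier in electronic energy above the separated molecules at ωB97M-V/def2-TZVP//B3LYP-D3(BJ)/def2-SVP in the gas phase on the trans lactone path, 17.3 kcal/mol, is lower than that on the cis lactone path, 18.5 kcal/mol. The blind forecast of 1.5 kcal/mol for the gap by which the cis lactone path would lie below the other, both barriers taken in electronic energy above the separated molecules at ωB97M-V/def2-TZVP//B3LYP-D3(BJ)/def2-SVP in the gas phase, came out 2.7 kcal/mol too large.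

Put as one figure, the barrier in electronic energy above the separated molecules at ωB97M-V/def2-TZVP//B3LYP-D3(BJ)/def2-SVP in the gas phase of the cis lactone path lies 1.2 kcal/mol above that of the trans lactone path. With that gap in hand, the trans lactone path is favoured over the cis lactone path, of the paths computed.

Now you may ask what the transition states themselves look like. To speak of them we need two terms defined: by bond order is meant the Wiberg bond order in the IAO basis, by charge the IAO charge, at B3LYP-D3(BJ)/def2-SVP. On position along the path, the transition state is early in both paths. Bond by bond and carbon by carbon, the two paths are about the same in the share of its change in bond order that C3-C6 has made, the share of its change in bond order that C9-O5 has made, the charge on C3, the charge on C9 and the charge on C6, all at the transition state.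

That leaves the aldehyde oxygen to look at. The charge on O5 at the transition state of the cis lactone path, -0.42 e, is more positive than that at the transition state of the trans lactone path, -0.45 e.

What about the far end of each step, the lactones as separate molecules beside the starting pair? The reaction energy in electronic energy between the separate, relaxed molecules of the two sides at ωB97M-V/def2-TZVP//B3LYP-D3(BJ)/def2-SVP in the gas phase on the cis lactone path, -38.8 kcal/mol, is higher than that on the trans lactone path, -40.2 kcal/mol.

A last question: what do the barriers look like at B3LYP-D3(BJ)/def2-SVP, the level of the geometries? The barrier in electronic energy above the separated molecules at B3LYP-D3(BJ)/def2-SVP in the gas phase on the cis lactone path, 14.5 kcal/mol, is higher than that on the trans lactone path, 13.2 kcal/mol.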